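`N[N:2]1[C:8](=O)[CH2:3][CH2:7]1`

Start with the four bonds at stake, C7-C3, N2-C8, C3-C8 and C7-N2, and read them off the reaction as drawn: `N[N:2]1[C:8](=O)[CH2:3][CH2:7]1>>N[N:2]=[CH2:7].O=[C:8]=[CH2:3]`. Sorted by what happens to the bonds, this step stands with steps that start from one molecule, from two public data sets, recomputed at one level, in which likewise a carbon-carbon bond breaks, a carbon-nitrogen bond breaks, a carbon-carbon single bond becomes a double bond and a carbon-nitrogen single bond becomes a double bond. Membership goes by the changing bonds and by which of them share an atom, not by what else the molecule bears; the largest member has 9 non-hydrogen atoms.

Now look at your starting molecule. What is it? A four-membered ring amide whose ring runs N2, C8, C3, C7 and back to N2. What sits on those atoms? N2 bears an amino group outside the ring, C8 bears the carbonyl oxygen, and C3 and C7 are methylene carbons with two hydrogens each. Which bonds have to go? C7-C3 breaks and N2-C8 breaks, and you can see on the drawing that these are opposite sides of the ring. What happens to the other two ring bonds? C3-C8 rises to a double bond and C7-N2 rises to a double bond. Where does that leave you? With two molecules in place of one. In ketene, C8 now bears the oxygen and a double bond to C3. In formaldehyde hydrazone, N2 bears the amino group and a double bond to C7, which is now a methylene end. At the saddle point of this step, the reacting atoms form a ring of four atoms.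

The two barriers told here count from the minimum at the reactant end of the path; in this class one molecule passes through the saddle point; all at B3LYP-D3(BJ)/def2-SVP in the gas phase, the geometries and harmonic frequencies too. The zero-point energy is the vibrational energy left at absolute zero; the saddle point's share less the starting point's is added to the electronic barrier. This step's barrier goes from 67.5 kcal/mol in electronic energy to 64.4 kcal/mol with zero-point energy: by -3.1 kcal/mol. The class is counted over 77 steps: their median correction is -3.1 kcal/mol, and four in five of them fall between -3.9 kcal/mol and -1.9 kcal/mol; the step told here lies inside that range. To estimate a further step of this class, take 3.1 kcal/mol off its electronic barrier and expect to be within 1.2 kcal/mol, as for at least four in five counted steps. Here: 64.4 kcal/mol with the median correction, 64.4 kcal/mol by the calculation: 0.0 kcal/mol apart, inside the margin.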